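Groups at the reacting atoms, straight from the drawing `C=CC[N+:9](=[CH2:2])[O-:3].C=CC[CH:8]=[CH2:5]>>C=CC[N:9]1[CH2:2][C@H:8](CC=C)[CH2:5][O:3]1`: N9 carries an allyl group, C8 carries another one, and C2 and C5 are plain methylene ends.

The step drawn here, read from left to right, is a 1,3-dipolar cycloaddition of a nitrone to an alkene.

On the left, `C=CC[N+:9](=[CH2:2])[O-:3]` is the nitrone: N9 has a formal plus charge and a double bond to C2, and O3, attached to N9, has a formal minus charge. Its partner `C=CC[CH:8]=[CH2:5]` is a chain of five carbons with a double bond at each end, and the double bond between C8 and C5 is the one that reacts. On the right, `C=CC[C@@H:8]1[CH2:5][O:3][N:9](CC=C)[CH2:2]1` is a single molecule with a ring of five atoms, running N9, C2, C8, C5, O3 and back to N9. Two bonds form: C2-C8 joins the methylene end of the nitrone to the allyl-bearing alkene carbon, and O3-C5 joins the oxygen to the methylene end of the alkene. C2-N9 drops to a single bond, and C8-C5 drops to a single bond. N9 has lost its plus charge and O3 its minus charge. C8 now bears a hydrogen, an allyl group, C2 and C5, four different substituents, and the product is drawn as one configuration at that centre.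

The geometries come from B3LYP-D3(BJ)/def2-SVP and stay the same at both levels; the comparison is of electronic energies in the gas phase; a reaction energy is the difference between the separate, relaxed molecules of the two sides.

For this step the calculation gives a reaction energy of -31.4 kcal/mol at B3LYP-D3(BJ)/def2-SVP and of -24.4 kcal/mol at B3LYP-D3(BJ)/def2-TZVP; that is a shift of +7.0 kcal/mol.

Within the class, over 482 counted steps, the same change of level shifts the reaction energy by +7.3 kcal/mol in the median, by +6.2 kcal/mol to +8.4 kcal/mol in eight of ten; this step, one of those counted, lies inside that span.

As to a further step of the class, the reaction energy at B3LYP-D3(BJ)/def2-TZVP is estimated as the one at B3LYP-D3(BJ)/def2-SVP plus 7.3 kcal/mol, give or take 1.1 kcal/mol (how far the span above reaches from its median); that margin is on the change of level alone.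

Applied to this step, the rule turns -31.4 kcal/mol into -24.1 kcal/mol (plus 7.3 kcal/mol); the value computed at B3LYP-D3(BJ)/def2-TZVP is -24.4 kcal/mol, 0.3 kcal/mol away, inside the margin.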